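`C[CH:4]=[N+:9]=[N-:8].Fc1ccc(C[C:1]#[CH:3])cc1`

C4 of the diazo compound carries a methyl group and one hydrogen, and it is double-bonded to N9, with N8 at the end of the chain. The alkyne has a terminal carbon, C3, that bears a hydrogen, while its inner carbon, C1, carries a methylene group linked to a benzene ring with fluorine in the para position. The step as drawn is `C[CH:4]=[N+:9]=[N-:8].Fc1ccc(C[C:1]#[CH:3])cc1>>C[C@H:4]1[N:9]=[N:8][C:1](Cc2ccc(F)cc2)=[CH:3]1`. The step drawn here, read from left to right, is a 1,3-dipolar cycloaddition of a diazo compound to an alkyne. Two bonds form, C4-C3 and N8-C1, and they close a ring of five atoms. C4-N9 drops to a single bond, and C3-C1 goes from a triple to a double bond.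

The forecaster judged the group on C1 to be a plain alkyl substituent adding neither activation nor conjugation. The forecaster thought the fluorine too remote to matter. The alkyne should therefore act as an unactivated dipolarophile. The alkyl substituent should raise the alkyne's acceptor level and put the barrier a little above that of a bare alkyne. The forecaster expected the step to be exothermic, since one pi bond of the alkyne and the weak cumulated dipole would give way to two new sigma bonds. Loss of conjugation in the dipole should temper this.

How high is the climb? For the numbers that come next, unless something else is named, barriers are counted from the separated molecules and given in electronic energy, in the gas phase, at ωB97M-V/def2-TZVP//B3LYP-D3(BJ)/def2-SVP. The calculation places the saddle point at a barrier of 14.3 kcal/mol above the separated molecules, in electronic energy at ωB97M-V/def2-TZVP//B3LYP-D3(BJ)/def2-SVP in the gas phase. The blind forecast of 17.0 kcal/mol for the barrier in electronic energy above the separated molecules at ωB97M-V/def2-TZVP//B3LYP-D3(BJ)/def2-SVP in the gas phase came out 2.7 kcal/mol too high.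

Other levels can be applied to the same structures. The barrier in electronic energy above the separated molecules in the gas phase, always with the saddle point and the minima on both sides as optimised at B3LYP-D3(BJ)/def2-SVP, comes to 11.1 kcal/mol at B3LYP-D3(BJ)/def2-SVP, 13.0 kcal/mol at M06-2X/6-31G(d), 15.9 kcal/mol at M06-2X/def2-TZVP, 16.1 kcal/mol at ωB97X-D/def2-TZVP and 14.3 kcal/mol at ωB97M-V/def2-TZVP. Three comparisons start from the level of the geometries. With B3LYP-D3(BJ)/def2-SVP as the reference, M06-2X/6-31G(d)//B3LYP-D3(BJ)/def2-SVP gives a barrier, counted from the separated molecules, that is 1.9 kcal/mol higher, in electronic energy in the gas phase. With the same functional on the other basis set, with B3LYP-D3(BJ)/def2-SVP as the reference, M06-2X/def2-TZVP//B3LYP-D3(BJ)/def2-SVP gives a barrier, counted from the separated molecules, that is 4.8 kcal/mol higher, in electronic energy in the gas phase. The third comparison brings in a different functional: with B3LYP-D3(BJ)/def2-SVP as the reference, ωB97X-D/def2-TZVP//B3LYP-D3(BJ)/def2-SVP gives a barrier, counted from the separated molecules, that is 5.0 kcal/mol higher, in electronic energy in the gas phase.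

The step leads to the closed ring. The path shows a -54.7 kcal/mol reaction energy between the minima at the two ends of the path, in electronic energy at ωB97M-V/def2-TZVP//B3LYP-D3(BJ)/def2-SVP in the gas phase. The geometry's own level gives a -50.0 kcal/mol reaction energy between the minima at the two ends of the path, in electronic energy at B3LYP-D3(BJ)/def2-SVP in the gas phase. The calculation also yields a -60.6 kcal/mol reaction energy between the separate, relaxed molecules of the two sides, in electronic energy at ωB97M-V/def2-TZVP//B3LYP-D3(BJ)/def2-SVP in the gas phase. The blind forecast of -46.0 kcal/mol for the reaction energy in electronic energy between the separate, relaxed molecules of the two sides at ωB97M-V/def2-TZVP//B3LYP-D3(BJ)/def2-SVP in the gas phase came out 14.6 kcal/mol too high.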